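`c1ccc([C:4]#[N+:8][S-:2])cc1.COC[C:7]#[CH:9]>>COC[c:7]1[c:4](-c2ccccc2)[n:8][s:2][cH:9]1`

`c1ccc([C:4]#[N+:8][S-:2])cc1.CC[C:7]#[CH:9]>>CC[c:7]1[c:4](-c2ccccc2)[n:8][s:2][cH:9]1`

One class holds both reactions shown: taken from left to right as drawn, either one is a 1,3-dipolar cycloaddition of a nitrile sulfide to an alkyne.

The single change between the two: the group on C7, methoxymethyl in the methoxymethyl member, ethyl in the ethyl member. Everything in these notes on the drawing goes for both members unless I name one. Left-hand side, two molecules: the nitrile sulfide, where C4 is triple-bonded to N8 and N8 carries S2, and a terminal alkyne, C7 triple-bonded to C9, with the hydrogen on C9. Right-hand side, one molecule: a five-membered ring running S2, N8, C4, C7, C9 and back to S2. Two bonds are new on the right, C4-C7 and S2-C9, and they join the two molecules into the ring. No bond between labelled atoms is gone outright. What is gone is the triple bond in C4-N8 and the triple bond in C7-C9: both atom pairs remain bonded, now as ring bonds. The group hangs on the alkyne carbon C7 on the left and on the ring carbon C7 on the right, so on each side it sits directly on an atom whose bonds change. Both groups reach C7 through a methylene carbon. In the methoxymethyl member that carbon bears an oxygen with a methyl on it, two bonds from C7; in the ethyl member it bears a methyl directly.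

Right-hand side less left-hand side, taken between the separate, relaxed molecules of the two sides: that is either member's reaction energy; the reaction energies compared are electronic ones, from the single level B3LYP-D3(BJ)/def2-SVP; the structures of reactants and products were optimised once, in the gas phase, and both media use them; lower means further towards the negative; at 1.0 kcal/mol or less apart, two reaction energies are too close to call.

The reaction energies in the gas phase are -81.6 kcal/mol (the methoxymethyl member) and -76.8 kcal/mol (the ethyl member); the two differ by 4.8 kcal/mol, with the methoxymethyl member the lower.

The methoxymethyl member's reaction energy in a conductor-like polarizable continuum model of toluene amounts to -79.6 kcal/mol, the ethyl member's to -75.1 kcal/mol; the two differ by 4.5 kcal/mol, with the methoxymethyl member the lower.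

The difference, the ethyl member's reaction energy less the methoxymethyl member's, is what a formal exchange would cost or give: the ethyl member's reaction forwards together with the methoxymethyl member's backwards.

The methoxymethyl member's reaction energy shifts by +2.0 kcal/mol between the gas phase and the conductor-like model of toluene; the ethyl member's shifts by +1.7 kcal/mol: the difference goes from +4.8 kcal/mol to +4.5 kcal/mol, a change of 0.3 kcal/mol.

Within the class (434 counted pairs from 325 reactions), by size, reaction energies shift by 1.8 kcal/mol in the median and differences change by 0.2 kcal/mol; eight in ten differences change by no more than 0.5 kcal/mol; for the 229 pairs that can be ranked in the gas phase, the ranking in the conductor-like model of toluene is the same in 209, reversed in none and too close to call in 20; this pair was itself counted for the class.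

Given a further pair from this class, take the difference as it stands in the gas phase and use that value in the conductor-like model of toluene: eight pairs out of ten stay within 0.5 kcal/mol; of the 229 ranked pairs the ranking survives in 209; one reaction energy alone shifts by 1.8 kcal/mol in the median, at least double the 0.2 kcal/mol of a difference; whether the continuum model is right in itself, these counts do not say.

The rule, applied to this pair, misses by 0.3 kcal/mol, within the 0.5 kcal/mol allowed; and the methoxymethyl member keeps the lower reaction energy from the gas phase to the conductor-like model of toluene.

How often such an estimate holds was counted on some computed cases of the class; for further cases it may hold less often.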